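How high is the barrier of this step, and what does "the barrier" actually mean?

Let us start with what the drawing shows: `C[S:8]C.Fc1ccc([CH2:5][Br:3])cc1>>C[S+:8](C)[CH2:5]c1ccc(F)cc1.[Br-:3]`. On the left, S8 carries two methyl groups. C5 is a methylene carbon; it bears Br3 and is attached to a benzene ring, and that ring has a fluorine in the para position. Between the two sides, the S8-C5 bond forms and the C5-Br3 bond breaks. Two neutral molecules go in, and a cation with a formal positive charge on S8 and a bromide anion come out. The step drawn here, read from left to right, is a bimolecular alkylation of a sulfide by an alkyl halide to a sulfonium salt.

Before any number, ask what the structures alone would suggest. The forecaster reasoned that the polar medium would stabilise the charges developing at the saddle point. It reasoned that the ring would delocalise the partial positive charge on C5. It expected the para fluorine to shift the barrier only slightly. The forecaster judged that bromide would be a good leaving group. From all this one would expect a barrier typical of a neutral sulfide displacing bromide from an activated primary carbon. For the far end of the step, the forecaster expected a reaction energy close to thermoneutral and slightly downhill. It reasoned that the medium would favour the ions, but that the sulfur-carbon bond formed would be little stronger than the carbon-bromine bond lost.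

Now for the count itself. A barrier is a difference between two energies, so it needs a top and a zero. The top here is the saddle point on the path from the partners to the ions. What follows is electronic energy at ωB97M-V/def2-TZVP on geometries from B3LYP-D3(BJ)/ma-def2-SVP (with p functions on hydrogen) in a conductor-like polarizable continuum model of acetonitrile wherever nothing else is named, with each barrier counted from the separated molecules; the geometries were optimised in that medium too. On that footing the calculation arrives at a barrier of 12.3 kcal/mol in electronic energy above the separated molecules at ωB97M-V/def2-TZVP//B3LYP-D3(BJ)/ma-def2-SVP (with p functions on hydrogen) in a conductor-like polarizable continuum model of acetonitrile. The blind forecast of 17.0 kcal/mol for the barrier in electronic energy above the separated molecules at ωB97M-V/def2-TZVP//B3LYP-D3(BJ)/ma-def2-SVP (with p functions on hydrogen) in a conductor-like polarizable continuum model of acetonitrile was 4.7 kcal/mol too high.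

Next look at the zero. Keep the same saddle point, move the zero, and the calculation returns a barrier of 16.4 kcal/mol in electronic energy above the complex of the two partners at ωB97M-V/def2-TZVP//B3LYP-D3(BJ)/ma-def2-SVP (with p functions on hydrogen) in a conductor-like polarizable continuum model of acetonitrile. The saddle point has stayed where it was; only the reference has changed.

The two zeros can be compared at the level that produced the geometries as well. Counted from the complex of the two partners the barrier in electronic energy at B3LYP-D3(BJ)/ma-def2-SVP (with p functions on hydrogen) in a conductor-like polarizable continuum model of acetonitrile is 5.1 kcal/mol higher than counted from the separated molecules. The depth of the complex is no sharp number here: in a double-zeta basis close partners borrow each other's basis functions, and that lowers both the complex and the transition state by a few kcal/mol against the separated molecules.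

Now leave the zero at the separated molecules and change something else. The structures stay as they are, and only the method that prices them varies. The barrier in electronic energy above the separated molecules in a conductor-like polarizable continuum model of acetonitrile, always with the saddle point and the minima on both sides as optimised at B3LYP-D3(BJ)/ma-def2-SVP (with p functions on hydrogen), comes to 3.5 kcal/mol at B3LYP-D3(BJ)/ma-def2-SVP (with p functions on hydrogen), 4.3 kcal/mol at B3LYP-D3(BJ)/def2-TZVP, 8.4 kcal/mol at PBE0-D3(BJ)/def2-TZVP, 12.0 kcal/mol at ωB97X-D/def2-TZVP and 12.3 kcal/mol at ωB97M-V/def2-TZVP.

Last comes where the step leads. The step closes with a -10.7 kcal/mol reaction energy in electronic energy between the minima at the two ends of the path at ωB97M-V/def2-TZVP//B3LYP-D3(BJ)/ma-def2-SVP (with p functions on hydrogen) in a conductor-like polarizable continuum model of acetonitrile. A second level returns a -10.3 kcal/mol reaction energy in electronic energy between the minima at the two ends of the path at B3LYP-D3(BJ)/ma-def2-SVP (with p functions on hydrogen) in a conductor-like polarizable continuum model of acetonitrile. The calculation also reports a -8.4 kcal/mol reaction energy in electronic energy between the separate, relaxed molecules of the two sides at ωB97M-V/def2-TZVP//B3LYP-D3(BJ)/ma-def2-SVP (with p functions on hydrogen) in a conductor-like polarizable continuum model of acetonitrile. The blind forecast of -2.0 kcal/mol for the reaction energy in electronic energy between the separate, relaxed molecules of the two sides at ωB97M-V/def2-TZVP//B3LYP-D3(BJ)/ma-def2-SVP (with p functions on hydrogen) in a conductor-like polarizable continuum model of acetonitrile was 6.4 kcal/mol too high.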